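A: On the left of `CC(C)[C@:9]1(C)[C:2](C)=[CH:8][C:6]1=O>>CC(C)/[C:9](C)=[C:2](\C)[CH:8]=[C:6]=O`, C9 carries a methyl group and an isopropyl group, C2 beside it carries a methyl group, C8 carries one hydrogen, and C6 is the carbonyl carbon.

B: And which bonds change on the way across?

A: The reactant has a four-membered ring. C6-C9 breaks, C2-C9 rises to a double bond, C6-C8 rises to a double bond, and C8-C2 drops to a single bond. The step drawn here, read from left to right, is an electrocyclic ring opening of a cyclobutenone to a vinylketene.

B: How high is the climb to break C6-C9? From which point does the count start? How far does the number move with the level of theory, and with a solvent model?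

A: Here the level is ωB97M-V/def2-TZVP//B3LYP-D3(BJ)/def2-SVP in the gas phase, energies are told in electronic energy and a barrier is measured from the reactant at its lowest located minimum, save where something else is named. Opening the ring at C6-C9 costs a barrier of 33.6 kcal/mol at ωB97M-V/def2-TZVP//B3LYP-D3(BJ)/def2-SVP in the gas phase, in electronic energy, above the reactant at its lowest located minimum.

B: Is there a second place to start the count?

A: Yes, the end of the path itself, and there the calculation finds a barrier of 32.8 kcal/mol at ωB97M-V/def2-TZVP//B3LYP-D3(BJ)/def2-SVP in the gas phase, in electronic energy, above the minimum at the reactant end of the path.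

B: Now the same structures at other levels. What does each give?

A: Level after level on the same structures (the saddle point and the minima on both sides, from B3LYP-D3(BJ)/def2-SVP), the barrier in electronic energy above the reactant at its lowest located minimum in the gas phase reads 30.2 kcal/mol at B3LYP-D3(BJ)/def2-SVP, 33.1 kcal/mol at M06-2X/6-311+G(d,p), 33.1 kcal/mol at PBE0-D3(BJ)/def2-SVP, 31.4 kcal/mol at PBE0-D3(BJ)/def2-TZVP and 33.6 kcal/mol at ωB97M-V/def2-TZVP.

B: Set against the level of the geometry, what are the shifts?

A: For the first pairing, from B3LYP-D3(BJ)/def2-SVP to M06-2X/6-311+G(d,p)//B3LYP-D3(BJ)/def2-SVP the barrier, counted from the reactant at its lowest located minimum, rises by 2.9 kcal/mol; both barriers are in electronic energy in the gas phase. For the second, from B3LYP-D3(BJ)/def2-SVP to PBE0-D3(BJ)/def2-SVP//B3LYP-D3(BJ)/def2-SVP the barrier, counted from the reactant at its lowest located minimum, rises by 2.9 kcal/mol; both barriers are in electronic energy in the gas phase. For the third, from B3LYP-D3(BJ)/def2-SVP to PBE0-D3(BJ)/def2-TZVP//B3LYP-D3(BJ)/def2-SVP the barrier, counted from the reactant at its lowest located minimum, rises by 1.2 kcal/mol; both barriers are in electronic energy in the gas phase.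

B: And what does a solvent model do to the barrier?

A: The calculation has two solvents with two models each. The barrier, counted from the reactant at its lowest located minimum, rises by 1.8 kcal/mol on the way from the gas phase into a conductor-like polarizable continuum model of acetonitrile, at B3LYP-D3(BJ)/def2-SVP, in electronic energy. With the other model, the barrier, counted from the reactant at its lowest located minimum, rises by 1.8 kcal/mol on the way from the gas phase into the SMD (solvation model based on density) continuum model of acetonitrile, at B3LYP-D3(BJ)/def2-SVP, in electronic energy.

B: And the second solvent?

A: Again the two models. The barrier, counted from the reactant at its lowest located minimum, moves by 1.0 kcal/mol on the way from the gas phase into a conductor-like polarizable continuum model of toluene, at B3LYP-D3(BJ)/def2-SVP, in electronic energy: the two values count as about the same. Then, with the other model, the barrier, counted from the reactant at its lowest located minimum, moves by 1.0 kcal/mol on the way from the gas phase into the SMD (solvation model based on density) continuum model of toluene, at B3LYP-D3(BJ)/def2-SVP, in electronic energy: the two values count as about the same.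

B: Where does the step lead?

A: The opening has a reaction energy of 2.5 kcal/mol at B3LYP-D3(BJ)/def2-SVP in the gas phase, in electronic energy, between the minima at the two ends of the path. The step has a reaction energy of 3.9 kcal/mol at ωB97M-V/def2-TZVP//B3LYP-D3(BJ)/def2-SVP in the gas phase, in electronic energy, between the minima at the two ends of the path.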